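What has to be known before anything else is the step itself: `COC(=O)c1ccc([CH2:7][CH2:9][Se@:3](C)=[O:4])cc1>>COC(=O)c1ccc([CH:7]=[CH2:9])cc1.C[Se:3][OH:4]`. The forecaster thought of one internal motion on seeing it: O4 should act as a base and pull H7 away from C7, and C9-Se3 should stretch and break in that same motion. As drawn, from left to right, this step is a selenoxide syn elimination.

What would set the height of the barrier? The forecaster reasoned that C7 is benzylic and that negative charge developing there would spread into the ring. The forecaster argued that the para ester group should make H7 more acidic and should ease the transition state. It also expected the new double bond, conjugated with the ring, to pull the transition state down. The forecaster concluded that these effects should lower the barrier.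

What would the saddle point look like? The forecaster pictured the hydrogen transfer as the leading part of the motion. It expected H7 to sit roughly midway between C7 and O4, with each of those two bonds stretched beyond its normal length. C9-Se3 should be only partly stretched. The forecaster concluded that a shared hydrogen and a partly broken heavy-atom bond would make the transition state central.

Is there a single barrier to ask about at all? The path has a single stage. Before any height can mean something, its reference has to be fixed: energies are given in electronic energy at B3LYP-D3(BJ)/def2-TZVP//B3LYP-D3(BJ)/def2-SVP in the gas phase, unless something else is named, and a barrier is counted from the minimum at the reactant end of the path. How do the two ends of the path compare? The step comes with a reaction energy in electronic energy between the minima at the two ends of the path at B3LYP-D3(BJ)/def2-TZVP//B3LYP-D3(BJ)/def2-SVP in the gas phase that comes to -4.6 kcal/mol. And the climb between them? The calculation gives a 19.8 kcal/mol barrier in electronic energy above the minimum at the reactant end of the path at B3LYP-D3(BJ)/def2-TZVP//B3LYP-D3(BJ)/def2-SVP in the gas phase. The blind forecast of 19.0 kcal/mol for the barrier in electronic energy above the minimum at the reactant end of the path at B3LYP-D3(BJ)/def2-TZVP//B3LYP-D3(BJ)/def2-SVP in the gas phase was 0.8 kcal/mol too low, which counts as a hit.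

Next, what happens to the hydrogen? The reactant has an H7-C7 distance of 1.10 Å at the reactant end of the path, and the optimised saddle point has an H7-C7 distance of 1.34 Å at the transition state. The forecast of 1.35 Å for H7-C7 was 0.01 Å too long, which counts as a hit. On the receiving side, the computed structure shows an H7-O4 distance of 1.28 Å. The forecast of 1.28 Å for H7-O4 was exactly right, which counts as a hit. The path ends with an H7-O4 distance of 0.97 Å at the product end of the path. What of the bond to selenium? It shows a C9-Se3 distance of 2.01 Å at the reactant end of the path and then a C9-Se3 distance of 2.35 Å at the transition state.

Which atoms carry the motion across the saddle point? The structure has a single imaginary frequency of 1158i cm-1. H7-O4 makes up 51% of the stretching of the three forming and breaking bonds in the imaginary mode, and H7-C7 makes up 49% of the stretching of the three forming and breaking bonds in the imaginary mode. C9-Se3 makes up 0% of the stretching of the three forming and breaking bonds in the imaginary mode.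

Lengths alone leave open how much bonding remains, and that needs a definition: charges are IAO charges and bond orders are Wiberg bond orders in the IAO basis, at B3LYP-D3(BJ)/def2-SVP. The saddle point has a bond order of 0.41 for H7-O4 at the transition state, a bond order of 0.46 for H7-C7 and a bond order of 0.55 for C9-Se3. Between the two carbons, the structure has a bond order of 1.27 for C7-C9.

Does the charge on the selenium-oxygen unit shift as well? The calculation has Se3 with a charge of 1.08 e at the reactant end of the path and Se3 with a charge of 0.78 e at the transition state. For the oxygen, it has O4 with a charge of -0.89 e at the reactant end of the path and O4 with a charge of -0.71 e at the transition state.

How far has each bond come? H7-O4 has made 48% of its change in bond order, and H7-C7 has made 51% of its change in bond order. C9-Se3 has made 35% of its change in bond order. H7-C7 and H7-O4 are about equally far along at the transition state, and at the transition state, H7-C7 is further along than C9-Se3. On average the three forming and breaking bonds stand at 45% of their change in bond order at the transition state, with a synchronicity of 0.89 at the transition state. Where, then, does the saddle point stand on the path? The blind forecast that the transition state would be central holds: the saddle point is central.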